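How high is the barrier when a hydride on manganese meets an aryl ketone? The drawing sets out the step: `Clc1ccc([C:7](CSc2ccccc2Br)=[O:8])cn1.[MnH:6]<-1<-2(<-[C-]#[O+])(<-[C-]#[O+])<-[P:2](C)(CC[NH:3]2CC[P:5]1(C)C)C>>[Mn+:6]<-1<-2(<-[C-]#[O+])(<-[NH:3](CC[P:5]2(C)C)CC[P:2]1(C)C)<-[C-]#[O+].Clc1ccc([C@@H:7](CSc2ccccc2Br)[O-:8])cn1`. What happens here is the shift of a hydride from a pincer complex of manganese to a carbonyl group, as far as the ion pair. Arrows in the drawing mark ligands that give both electrons of the bond. The ligands of Mn6 at the start include two carbon monoxide ligands and an amine pincer with two dimethylphosphino arms. The hydride H6 sits on Mn6, and H3 sits on the pincer amine N3. The ketone carbon C7 bears a chloropyridine ring and a methylene group carrying a bromophenyl sulfide. As the drawing has it, C7-H6 forms, and Mn6-H6 breaks. At the start the two molecules lie together as a single complex. A neural network potential named OrbMol v2 provided energies and geometries. The complex was computed as a singlet throughout.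

The forecaster had the drawing, the kind of step, the method and a note on the starting form, but no number. The forecaster judged H6 strongly hydridic, with two donating phosphine arms and an amine feeding the metal and only two carbonyl ligands drawing density back. It reasoned that the chloropyridine ring and the sulfur-bearing methylene activated C7, although the charge ended up mainly on O8. It expected H3 to hold O8 already in the first minimum, to tighten that contact along the path and to stay on N3, and it judged that the vacant site on the metal stayed unfilled. It reasoned that separating charge in the gas phase was costly, and it expected a tight ion pair lying uphill of the start. From this it judged the saddle point somewhat late, with the hydride well transferred towards C7. It noted that the contact present in the first minimum did not reduce the barrier, yet it settled on a moderate value, given the strong donor and the activated ketone.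

The path runs from the first minimum through the transition state to the second minimum. C7-H6 reads 1.67 Å at the transition state, and at the saddle point Mn6-H6 comes to 1.71 Å. For C7-H6 at the transition state the forecast stood at 1.55 Å, 0.12 Å too short. For Mn6-H6 at the saddle point the guess came to 1.80 Å, 0.09 Å too long. O8···H3 is 1.79 Å at the transition state, and N3-H3 is 1.03 Å in the transition state. O8-C7 is 1.24 Å at the saddle. Mn6-N3 is 2.14 Å at the transition state, and Mn6-P2 is 2.26 Å in the transition structure. Mn6-P5 is 2.26 Å in the transition structure. No bond lengths are given for the start and the end, as too few were checked. The step ends at an ion pair, in which O8 is held by H3 on N3. The drawing leaves it out, but at the end H6 is still held by Mn6 as well. OrbMol v2 aims to copy ωB97M-V/def2-TZVPD; a small network trained at that level on similar steps corrected the electronic energies. Zero-point energy is not part of the electronic energies, and a hydrogen moves in this step. The scale is gas-phase electronic energy, from the first minimum. The hydride crosses a 5.1 kcal/mol barrier. Just one starting conformer and arrangement of the partners was followed. On the barrier the forecaster named 14.0 kcal/mol, which is 8.9 kcal/mol too high. End minus start comes to -0.8 kcal/mol, and the two count as level. The remaining steps of the cycle were not calculated.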